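I begin with the drawing, and with what sits around the carbon that reacts. In the substrate, `c12n(c(c(s2)C)C)c(C2C(=C(NC(C)=C2C(OC)=O)C)C(OC)=O)[c:3](n1)[Cl:6]`, the ring carbon C3 carries Cl6. One ring neighbour of C3 is a nitrogen with nothing on it besides the ring bonds. The other ring neighbour is the carbon that holds the large substituent, a ring with two ester groups, two methyl groups and an N-H. The ring fused on the far side holds a sulfur and two further methyl groups. In the 4-fluorophenoxide, `c1cc(cc[c:9]1[O-:1])F`, O1 bears the negative charge and sits on C9, with the fluorine para to it. On the other side of the arrow stand `Cc1sc2n(c([c:3]([O:1][c:9]3ccc(F)cc3)n2)C2C(C(OC)=O)=C(NC(=C2C(OC)=O)C)C)c1C` and `[Cl-:6]`. Between the two sides, C3-O1 forms and C3-Cl6 breaks. In kind, the step is an attack of an anion on an aromatic carbon that bears a halogen.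

How high is the saddle point between these two sides? Does the figure change when we turn from electronic energy to free energy? And does it change with the zero of the count? To put numbers on these questions, the scale is gas-phase electronic energy, from the isolated molecules, unless noted. The neural network potential OrbMol v2 provided coordinates and energies. The calculation finds a barrier that comes to 19.7 kcal/mol in electronic energy above the separated molecules. The barrier rests on one initial conformer.

Now the kind of energy. The treatment of low modes after Grimme gives each vibration an entropy between that of a harmonic oscillator and that of a free rotor, nearer the rotor the softer the vibration, while zero-point energy and enthalpy stay harmonic. Next comes a barrier that comes to 32.7 kcal/mol in free energy (298 K and 1 atm, Grimme's treatment of low modes) above the separated molecules. Free energy instead of electronic energy raises the barrier measured from the separate molecules by 13.0 kcal/mol.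

Now the zero. The two partners can be taken apart from each other, or in contact as one unit. Counting from the two partners' complex instead of the separated molecules adds 13.5 kcal/mol to the electronic barrier. The same saddle point also carries a barrier that comes to 33.2 kcal/mol in electronic energy above the complex of the two partners. Its free-energy counterpart is a barrier that comes to 31.8 kcal/mol in free energy above the complex of the two partners.

And where does the step go? It has a reaction energy that comes to -44.1 kcal/mol in electronic energy from the first minimum to the last, where the products remain together as one complex (a count from the complex of the reactants, not from the separate molecules). The potential stands in for ωB97M-V/def2-TZVPD. The energy of the saddle point was lowered by three tenths of a kcal/mol, to match DFT on like steps.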